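A: Which groups sit next to the metal here?

B: Iridium stands at the centre of this step: `C[C:3](c1ccc(C2=CN3CCC2CC3)o1)=[O:5].[IrH+:1]<-1<-2<-3<-4<-5([O:6]CC[NH:7]5C)<-[c]5(C)[c-]4([c]1(C)[c]2([c]35C)C)C>>C[C@H:3](c1ccc(C2=CN3CCC2CC3)o1)[OH:5].[Ir+:1]1<-2<-3<-4<-5([O:6]CC[N:7]1C)<-[c]1(C)[c-]2([c]5([c]4([c]31C)C)C)C`. In the starting complex Ir1 carries pentamethylcyclopentadienyl and an amino alkoxide. A carbon chain joins O6 to N7, N7 also carries a methyl group and H7, and H1 sits on Ir1. A neural network potential named OrbMol v2 gave the energies and geometries.

A: How does the drawing treat the ring on the metal?

B: An arrow in the drawing marks a ligand atom that lends electrons to the metal, and arrows from neighbouring carbons stand together for one side-on hold. The charges drawn on the metal and on its ring cancel, and the complex is neutral.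

A: What lies beside the complex?

B: The ketone carbon C3 carries a methyl group and a furan ring, and the furan also bears a bridged bicyclic amine with a carbon-carbon double bond. At the start and at the end the two drawn molecules lie together as one complex.

A: What kind of step is this?

B: The step is the reduction of a carbonyl group by an iridium hydride and the amine bound beside it. As the drawing has it, C3-H1 and O5-H7 form, and Ir1-H1 and N7-H7 break. Just this one step of the cycle was calculated.

A: How did the forecast run?

B: The forecaster saw the structures, the type of step, the method and a remark on the start, but no number. The forecaster pictured a concerted delivery in which the ketone stayed off the iridium and sat in a hydrogen-bonded pocket, with polarised N7-H7 donating to O5 while hydridic H1 swung toward C3. The electron-rich ring and the alkoxide, whose O6 could lend its lone pair as the hydride left, seemed to enrich the hydride and ease its release, which pointed to an early-to-middle saddle point and a low barrier. Against this the forecaster weighed the ketone, where the methyl group and the electron-rich furan conjugated with the carbonyl made C3 a weak electrophile and pushed the saddle later. The forecaster gave the remote cage amine little direct role, apart from its basic nitrogen perhaps competing for hydrogen bonding at the start. Counting from a hydrogen-bonded minimum meant that the association energy was not gained back and the cost of distorting the complex stayed in the barrier, while the charge building up in the gas phase was judged to be offset by the proton leaving N7. The forecaster settled on one asynchronous step, with the hydride leading and the proton lagging behind. At the saddle the hydride was pictured as still far from C3 and only a little stretched away from Ir1.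

A: What did the calculation find for the atoms on the move?

B: At the saddle point the hydride lies nearer to carbon than to the metal but still bridges both, and the proton is on the move. Ir1-H1 is 1.60 Å in the starting form and 1.92 Å at the top of the barrier. C3-H1 goes from 1.22 Å at the top of the barrier to 1.10 Å in the final form. N7-H7 is 1.02 Å in the starting form and 1.12 Å at the top of the barrier. O5-H7 is 0.98 Å in the final form. The saddle-point length of O5-H7 is left out, as the method fixes it less well. O5-C3 is 1.22 Å in the starting form, 1.32 Å at the top of the barrier and 1.42 Å in the final form. Ir1-N7 passes from 2.15 Å through 2.11 Å at the top of the barrier to 1.96 Å, and Ir1-O6 moves from 2.07 Å through 2.01 Å at the top of the barrier to 1.97 Å. The angle Ir1-H1-C3 is 156° at the top of the barrier, and the angle N7-H7-O5 measures 169° at the top of the barrier.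

A: How did the forecast of the hydride fare?

B: The guess for C3-H1 in the transition structure, 1.60 Å, came out 0.38 Å too long. For Ir1-H1 in the transition structure the guess stood at 1.73 Å, 0.19 Å too short.

A: And the energies?

B: OrbMol v2 approximates ωB97M-V/def2-TZVPD, and a small network trained at that level on similar steps corrected its electronic energies. Zero-point energy is left out of the electronic energies, while a hydrogen moves in this step. Numbers mean gas-phase electronic energy, measured from the starting form. The step takes a climb of 20.8 kcal/mol to the saddle point. The start is one located arrangement of the partners, in one conformer, which need not be the lowest. End minus start comes to -0.6 kcal/mol, and the two count as level.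

A: What is the verdict on the barrier?

B: On the barrier the forecaster offered 10.0 kcal/mol, which is 10.8 kcal/mol too low.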